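Question: for `C[CH:4]=[N+:1]=[N-:9].Clc1ccccc1C[C:8]#[CH:7]>>C[C@@H:4]1[N:1]=[N:9][CH:7]=[C:8]1Cc1ccccc1Cl`, how far does the barrier differ from level to level when the geometries stay those of one optimisation?

Two bonds have to be made, C4-C8 and N9-C7. C4-N1 drops to a single bond. C8-C7, a triple bond in the reactant, is a double bond in the product. C4 bears the methyl group and one hydrogen. C8 bears the methylene group joined to the chlorinated benzene ring, and C7 bears one hydrogen. The drawn product has a five-membered ring of C4, N1, N9, C7 and C8. As drawn, from left to right, this step is a 1,3-dipolar cycloaddition of a diazo compound to an alkyne.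

At the saddle point the reacting atoms form a ring of five atoms. That saddle point and the minima on both sides were optimised at B3LYP-D3(BJ)/def2-SVP, and each other level here is a single point on those geometries. What does going to another level do to the barrier of this saddle point? How high is the barrier at each level? And what is the reaction energy at each? Here the level is B3LYP-D3(BJ)/def2-SVP in the gas phase, energies are told in electronic energy and a barrier is measured from the separated molecules, save where something else is named.

The first level to take is B3LYP/6-31G(d): set against B3LYP-D3(BJ)/def2-SVP, B3LYP/6-31G(d)//B3LYP-D3(BJ)/def2-SVP raises the barrier, counted from the separated molecules, by 7.8 kcal/mol; both barriers are in electronic energy in the gas phase. The same basis set carries the next level, B3LYP-D3(BJ)/6-31G(d): set against B3LYP-D3(BJ)/def2-SVP, B3LYP-D3(BJ)/6-31G(d)//B3LYP-D3(BJ)/def2-SVP moves the barrier, counted from the separated molecules, by 0.9 kcal/mol: the two values count as about the same; both barriers are in electronic energy in the gas phase. A second functional comes in with PBE0-D3(BJ)/def2-SVP: set against B3LYP-D3(BJ)/def2-SVP, PBE0-D3(BJ)/def2-SVP//B3LYP-D3(BJ)/def2-SVP moves the barrier, counted from the separated molecules, by 0.6 kcal/mol: the two values count as about the same; both barriers are in electronic energy in the gas phase. That functional with a second basis set is PBE0-D3(BJ)/def2-TZVP: set against B3LYP-D3(BJ)/def2-SVP, PBE0-D3(BJ)/def2-TZVP//B3LYP-D3(BJ)/def2-SVP raises the barrier, counted from the separated molecules, by 1.8 kcal/mol; both barriers are in electronic energy in the gas phase. The last level is ωB97X-D/def2-SVP: set against B3LYP-D3(BJ)/def2-SVP, ωB97X-D/def2-SVP//B3LYP-D3(BJ)/def2-SVP raises the barrier, counted from the separated molecules, by 2.9 kcal/mol; both barriers are in electronic energy in the gas phase.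

Now the barriers themselves, taken in the same order behind the geometry's own level: the barrier in electronic energy above the separated molecules in the gas phase, always with the saddle point and the minima on both sides as optimised at B3LYP-D3(BJ)/def2-SVP, comes to 10.2 kcal/mol at B3LYP-D3(BJ)/def2-SVP, 18.0 kcal/mol at B3LYP/6-31G(d), 9.3 kcal/mol at B3LYP-D3(BJ)/6-31G(d), 9.6 kcal/mol at PBE0-D3(BJ)/def2-SVP, 12.0 kcal/mol at PBE0-D3(BJ)/def2-TZVP and 13.1 kcal/mol at ωB97X-D/def2-SVP.

The reaction energies come in the same order. For the geometry's own level the step has a reaction energy that comes to -57.2 kcal/mol between the separate, relaxed molecules of the two sides, in electronic energy at B3LYP-D3(BJ)/def2-SVP in the gas phase. The opening single point gives a reaction energy that comes to -52.8 kcal/mol between the separate, relaxed molecules of the two sides, in electronic energy at B3LYP/6-31G(d)//B3LYP-D3(BJ)/def2-SVP in the gas phase. The second one has a reaction energy that comes to -60.6 kcal/mol between the separate, relaxed molecules of the two sides, in electronic energy at B3LYP-D3(BJ)/6-31G(d)//B3LYP-D3(BJ)/def2-SVP in the gas phase. Next stands a reaction energy that comes to -65.6 kcal/mol between the separate, relaxed molecules of the two sides, in electronic energy at PBE0-D3(BJ)/def2-SVP//B3LYP-D3(BJ)/def2-SVP in the gas phase. The fourth single point brings a reaction energy that comes to -61.7 kcal/mol between the separate, relaxed molecules of the two sides, in electronic energy at PBE0-D3(BJ)/def2-TZVP//B3LYP-D3(BJ)/def2-SVP in the gas phase. The final one gives a reaction energy that comes to -63.0 kcal/mol between the separate, relaxed molecules of the two sides, in electronic energy at ωB97X-D/def2-SVP//B3LYP-D3(BJ)/def2-SVP in the gas phase.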